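Start from the drawings. The carboxymethyl member is `O=C(O)C[CH:2](O)[N+:5]#[C-:3]` and the aminomethyl member is `NC[CH:2](O)[N+:5]#[C-:3]`. In both, C2 carries a hydrogen, a hydroxyl group, the isocyanide nitrogen N5 and a methylene carbon. C3 is the terminal carbon of the isocyanide, and it bears the formal negative charge while N5 bears the positive one. The products, `[N:5]#[C:3][CH:2](O)CC(=O)O` and `[N:5]#[C:3][CH:2](O)CN`, are the nitriles. To get there C2-N5 breaks and C2-C3 forms, and the three reacting atoms make a ring of three atoms at the transition state.

The one change sits on the methylene carbon next to C2: a carboxylic acid group in one member, an amino group in the other. That puts the varied group one carbon away from the atom that changes its bonding partner.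

The forecaster pictured C2 bridging both ends of the cyanide unit, and it reasoned that C2 would carry some positive character there. It thought the hydroxyl group on C2 would do the main stabilizing work in both members. The amino group was expected to feed electron density toward C2 (a mistake, since across the saturated methylene carbon it is weakly withdrawing by induction) and to make the hydroxyl oxygen a better donor. The acid group was expected to pull density away from the chain, which should hurt a positive C2. The forecaster judged that the distance from the reacting centre would damp these effects. It expected the aminomethyl member to have the lower barrier.

A word on conventions: unless something else is named, an energy here is an electronic energy at ωB97M-V/def2-TZVP on geometries from B3LYP-D3(BJ)/def2-SVP in the gas phase, and a barrier is counted from the minimum at the reactant end of the path. On the order of the two members, the blind forecast that the aminomethyl member would have the lower barrier holds: the barrier in electronic energy above the minimum at the reactant end of the path at ωB97M-V/def2-TZVP//B3LYP-D3(BJ)/def2-SVP in the gas phase for the aminomethyl member, 34.4 kcal/mol, is lower than that for the carboxymethyl member, 35.9 kcal/mol. The blind forecast of 1.5 kcal/mol for the gap by which the aminomethyl member would lie below the other, both barriers taken in electronic energy above the minimum at the reactant end of the path at ωB97M-V/def2-TZVP//B3LYP-D3(BJ)/def2-SVP in the gas phase, came out exactly right, which counts as a hit. Said from one member to the other, the barrier in electronic energy above the minimum at the reactant end of the path at ωB97M-V/def2-TZVP//B3LYP-D3(BJ)/def2-SVP in the gas phase of the aminomethyl member lies 1.5 kcal/mol below that of the carboxymethyl member.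

Now the two transition states, bond by bond. The varied group stands next to C2. The bond to ask about at the start is the one C2 gives up, and here C2-N5 at the transition state of the aminomethyl member, 2.06 Å, is longer than that bond at the transition state of the carboxymethyl member, 2.01 Å. For the new bond, C2-C3 at the transition state of the carboxymethyl member, 1.98 Å, is shorter than that bond at the transition state of the aminomethyl member, 2.03 Å.

How far has each bond come? Here by bond order is meant the Wiberg bond order in the IAO basis, at B3LYP-D3(BJ)/def2-SVP. On that scale, the two members are about the same in the share of its change in bond order that C2-C3 has made and the share of its change in bond order that C2-N5 has made, all at the transition state. Within one member, C2-N5 is further along than C2-C3 at the transition state of the aminomethyl member. As for the place on the path, the transition state is central in both members.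

Where does the step end? At the nitrile side, the reaction energy in electronic energy between the minima at the two ends of the path at ωB97M-V/def2-TZVP//B3LYP-D3(BJ)/def2-SVP in the gas phase for the carboxymethyl member, -15.5 kcal/mol, and that for the aminomethyl member, -15.5 kcal/mol, are about the same.

The geometry's own method also supplies barriers. The optimised structures give a barrier for the carboxymethyl member of 39.9 kcal/mol in electronic energy above the minimum at the reactant end of the path at B3LYP-D3(BJ)/def2-SVP in the gas phase. For the other compound the result is a barrier for the aminomethyl member of 37.7 kcal/mol in electronic energy above the minimum at the reactant end of the path at B3LYP-D3(BJ)/def2-SVP in the gas phase.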